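In `CC[C:8]#[N+:7][O-:9].COC(=O)[C:5](Br)=[CH2:3]>>CC[C:8]1=[N:7][O:9][C@@:5](Br)(C(=O)OC)[CH2:3]1`, two bonds have to be made, C8-C3 and O9-C5, and none of the drawn bonds breaks outright. C8-N7 drops to a double bond. C3-C5 drops to a single bond. N7-O9 is drawn single on both sides of the arrow.

Which atoms carry these bonds in the partners? In `CC[C:8]#[N+:7][O-:9]`, a nitrile oxide, C8 carries the ethyl group and is triply bonded to N7. N7 bears a formal positive charge, and O9, bonded to N7, bears a formal negative charge. The chain C8, N7, O9 thus offers a carbon end and an oxygen end. In `COC(=O)[C:5](Br)=[CH2:3]`, C3 is a methylene end doubly bonded to C5, and C5 carries the bromine atom and the methyl ester group.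

Which end meets which? The carbon end C8 goes to the methylene end C3, and the oxygen end O9 goes to C5, the carbon with the bromine atom and the ester group. The ethyl group stays on C8, and both substituents stay on C5.

What comes out? The product `CC[C:8]1=[N:7][O:9][C@@:5](Br)(C(=O)OC)[CH2:3]1` is a ring of five atoms in the order C8, N7, O9, C5, C3, with C3 bonded back to C8. The formal charges are gone. C3 is now a ring methylene between C8 and C5. C5 has four different neighbours: O9, C3, the bromine atom and the ester carbon.

What does the saddle point look like? Both new bonds belong to this single step. At the transition state the reacting atoms form a ring of five atoms, and the ester carbonyl group is s-cis to the reacting C3-C5 double bond.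

How high is the step's barrier?

No structure was relaxed in a solvent: each number there rests on single points at the gas-phase geometries and is set against the gas phase; energies are electronic, at B3LYP-D3(BJ)/def2-SVP, the barrier counted from the complex of the two partners; 0.5 kcal/mol or less counts as about the same.

The calculation gives the step a barrier of 14.2 kcal/mol in the gas phase.

With the conductor-like model, acetonitrile lowers the barrier by 1.4 kcal/mol; toluene lowers it by 0.8 kcal/mol.

With SMD, acetonitrile lowers the barrier by 1.8 kcal/mol; toluene lowers it by 0.9 kcal/mol.

The conductor-like model and SMD lie within 0.5 kcal/mol of each other in the barrier, for each solvent.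

The charges are IAO charges.

The labelled atoms are, as drawn, C8, N7 and O9 of the nitrile oxide and C5 and C3 of the alkene; C8-C3 and O9-C5 form at them, C8-N7 drops to a double bond, and C3-C5 drops to a single bond.

The labelled atoms bear 0.11 e less charge, whatever its sign, at the transition state than at the reactant end of the path.

In every 100 steps computed alike whose labelled atoms bear over 0.10 e less charge, signs aside, at the transition state, acetonitrile in the conductor-like model lowers the barrier in 31, raises it in 33 and leaves it about the same in 36: this step belongs to the 31 with the lower barrier; in SMD acetonitrile lowers this step's barrier.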